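The ring in which the bonds change has to be found in the reaction as drawn: `CC[C:2]1=[CH:7][CH:3]=[CH:6]C1.FC[CH:1]=[O:4]>>CC[C@:2]12C[C@H:6]([CH:3]=[CH:7]1)[O:4][C@@H:1]2CF`. At the saddle point the reacting atoms form a ring of six atoms, C2, C7, C3, C6, O4 and C1, and the shape is endo. As drawn, from left to right, this step is a hetero-Diels-Alder reaction of a diene with a heterodienophile. What has to change between the two sides of the drawing? Two bonds form, C2-C1 and C6-O4. Inside the five-membered ring, C2-C7 drops to a single bond, C3-C6 drops to a single bond, and C7-C3 rises to a double bond. The carbon-oxygen double bond C1-O4 drops to a single bond.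

All of that can be read from the structures, but the drawing gives no height. A sceptic asks where any height comes from. The saddle point and the minima on both sides were optimised at B3LYP-D3(BJ)/def2-SVP, and every other level named here is a single point on those geometries. What follows is electronic energy at B3LYP-D3(BJ)/def2-SVP in the gas phase, with each barrier counted from the separated molecules, wherever nothing else is named.

How high is the barrier at the geometry's own level? And how far does the figure depend on the level named beside it? Each question needs its numbers, level by level. The starting figure is a barrier of 11.9 kcal/mol at B3LYP-D3(BJ)/def2-SVP in the gas phase, in electronic energy, above the separated molecules. For the step as a whole the calculation brings a -13.3 kcal/mol reaction energy at B3LYP-D3(BJ)/def2-SVP in the gas phase, in electronic energy, between the separate, relaxed molecules of the two sides.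

What part does the dispersion term play in that barrier? At B3LYP-D3(BJ)/def2-SVP, in electronic energy, the D3(BJ) dispersion term lowers the barrier, counted from the separated molecules, by 8.1 kcal/mol.

Now remove the term and keep the basis set. That level brings a barrier of 20.0 kcal/mol at B3LYP/def2-SVP//B3LYP-D3(BJ)/def2-SVP in the gas phase, in electronic energy, above the separated molecules. Its figure for the step is a -5.3 kcal/mol reaction energy at B3LYP/def2-SVP//B3LYP-D3(BJ)/def2-SVP in the gas phase, in electronic energy, between the separate, relaxed molecules of the two sides.

What happens when the basis set is exchanged as well? The next value is a barrier of 19.1 kcal/mol at B3LYP/6-31G(d)//B3LYP-D3(BJ)/def2-SVP in the gas phase, in electronic energy, above the separated molecules. The step stands at a -6.0 kcal/mol reaction energy at B3LYP/6-31G(d)//B3LYP-D3(BJ)/def2-SVP in the gas phase, in electronic energy, between the separate, relaxed molecules of the two sides. From B3LYP-D3(BJ)/def2-SVP to B3LYP/6-31G(d)//B3LYP-D3(BJ)/def2-SVP the barrier, counted from the separated molecules, rises by 7.2 kcal/mol; both barriers are in electronic energy in the gas phase.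

And with the dispersion term back in place, and only the basis set exchanged? Here the calculation reaches a barrier of 17.0 kcal/mol at B3LYP-D3(BJ)/def2-TZVP//B3LYP-D3(BJ)/def2-SVP in the gas phase, in electronic energy, above the separated molecules. For the step there is a -5.8 kcal/mol reaction energy at B3LYP-D3(BJ)/def2-TZVP//B3LYP-D3(BJ)/def2-SVP in the gas phase, in electronic energy, between the separate, relaxed molecules of the two sides. From B3LYP-D3(BJ)/def2-SVP to B3LYP-D3(BJ)/def2-TZVP//B3LYP-D3(BJ)/def2-SVP the barrier, counted from the separated molecules, rises by 5.1 kcal/mol; both barriers are in electronic energy in the gas phase.

Two levels of other names remain. What does M06-2X/6-31G(d) make of the same structures? It brings a barrier of 12.7 kcal/mol at M06-2X/6-31G(d)//B3LYP-D3(BJ)/def2-SVP in the gas phase, in electronic energy, above the separated molecules. The step comes to a -20.0 kcal/mol reaction energy at M06-2X/6-31G(d)//B3LYP-D3(BJ)/def2-SVP in the gas phase, in electronic energy, between the separate, relaxed molecules of the two sides. From B3LYP-D3(BJ)/def2-SVP to M06-2X/6-31G(d)//B3LYP-D3(BJ)/def2-SVP the barrier, counted from the separated molecules, moves by 0.8 kcal/mol: the two values count as about the same; both barriers are in electronic energy in the gas phase.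

What does the last of the two make of the same structures? Its barrier entry is a barrier of 14.6 kcal/mol at ωB97X-D/def2-SVP//B3LYP-D3(BJ)/def2-SVP in the gas phase, in electronic energy, above the separated molecules. Its entry for the step is a -18.0 kcal/mol reaction energy at ωB97X-D/def2-SVP//B3LYP-D3(BJ)/def2-SVP in the gas phase, in electronic energy, between the separate, relaxed molecules of the two sides. From B3LYP-D3(BJ)/def2-SVP to ωB97X-D/def2-SVP//B3LYP-D3(BJ)/def2-SVP the barrier, counted from the separated molecules, rises by 2.7 kcal/mol; both barriers are in electronic energy in the gas phase. Outside that comparison, ωB97M-V/def2-TZVP, which benchmarks usually find more accurate, gives this step a barrier of 16.6 kcal/mol and a reaction energy of -14.7 kcal/mol on the same geometries.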